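Question: for the hydrogen shift `C[C:4]1=[CH:3]O[CH:1](O)[NH:8]1>>C[C:4]1=[NH+:8][C-:1](O)O[CH2:3]1`, follow the path from reactant to product and say where the transition state lies and what the barrier is.

At the reactant end stands `C[C:4]1=[CH:3]O[CH:1](O)[NH:8]1`, a ring of five atoms. C1 carries a hydroxy group and the hydrogen H1, and it is bonded to a ring oxygen and to N8. N8 is bonded to C4, which bears the methyl group and is drawn with a double bond to C3. C3 is bonded in turn to the ring oxygen, so the oxygen is the bridge from C3 to C1. In the product `C[C:4]1=[NH+:8][C-:1](O)O[CH2:3]1` the former H1 sits on C3. As drawn, C1 has a formal negative charge, N8 a formal positive charge, and the double bond runs from C4 to N8.

The bookkeeping is short. C1-H1 breaks. C3-H1 forms. C4-C3 drops to a single bond. The reacting atoms form a ring of four atoms at the transition state.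

Three things are open. How long are the two bonds to H1 at chosen points of the path, and what bond orders do they have there? Where on the path does the transition state lie? How high is the barrier?

Two conventions come before any number. On the bonds, bond orders are Wiberg bond orders in the IAO basis and charges are IAO charges. On the energies, what follows is electronic energy at B3LYP-D3(BJ)/def2-SVP in the gas phase wherever nothing else is named, with each barrier counted from the minimum at the reactant end of the path.

The place to look is H1 and its two carbon partners, C1 and C3. In the opening part of the path the calculation gives both distances and both bond orders: 22% into the stretch of the path in which the bonds change, the electronic energy at B3LYP-D3(BJ)/def2-SVP in the gas phase stands at 50.0 kcal/mol above the minimum at the reactant end of the path; C3-H1 is 1.76 Å long (bond order 0.14), C1-H1 is 1.33 Å long (0.73).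

The same two bonds are the ones to watch further on, now with the question of where each bond has reached the midpoint of its change. For the bond that is made, C3-H1 is half changed at 49% of the stretch of the path in which the bonds change. For the bond that is given up, C1-H1 is half changed at 45% of that stretch.

Next comes the top of the profile. As for its place, the transition state lies at 52% of that stretch. By the measure of the bonds, judged by how far the bond changes have come, the transition state is central. What do the two bonds to H1 look like there? At that point the optimised structure answers with lengths, bond orders and energy in one: 52% into the stretch of the path in which the bonds change, the electronic energy at B3LYP-D3(BJ)/def2-SVP in the gas phase stands at 68.3 kcal/mol above the minimum at the reactant end of the path; C3-H1 is 1.42 Å long (bond order 0.50), C1-H1 is 1.63 Å long (0.37).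

Does any stop interrupt the way from there to the product end? On this, the path runs in one stage.

What remains is the height. Along the path itself the computed profile has a barrier of 68.3 kcal/mol in electronic energy above the minimum at the reactant end of the path at B3LYP-D3(BJ)/def2-SVP in the gas phase. A single-point energy on the same geometries yields a barrier of 70.0 kcal/mol in electronic energy above the minimum at the reactant end of the path at ωB97M-V/def2-TZVP//B3LYP-D3(BJ)/def2-SVP in the gas phase.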